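Here is the molecule: `[C@@H:8]1([C:6](=O)Nc2c(OC)c(C(C)(C)C)cc(-c3ccc[nH]c3=O)c2)[CH2:3][CH2:5][C@H:2]([CH2:4][CH2:1]1)[NH:7]S(=O)(C)=O`. Start at the methoxy group on the benzene ring, which has a tert-butyl group on one side and the amide nitrogen on the other, with the pyridone ring attached opposite the methoxy. From that nitrogen, carbonyl carbon C6 leads to C8, and C8 belongs to the moving part, the ring C8-C1-C4-C2-C5-C3. Across that ring, C2 carries N7, the nitrogen of the methylsulfonyl amide. The step is a cyclohexane ring moving out of its chair. The amide and the sulfonamide are the ring's only substituents. The source of energies and structures is a neural network potential named OrbMol v2. In the chair, C6 on C8 is axial and N7 on C2 is axial. The path starts from this chair, which need not be the lower one. The ring sets out as a chair and finishes as a twist-boat.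

The forecaster read the pair as trans and took this start for the less favoured diaxial form, with each group pressing on the axial hydrogens of its own face. The forecaster began from bare cyclohexane and reasoned that the trans pair would settle into roomy, outward-leaning positions at the end of the path, giving up most of that crowding and leaving the end state closer to the start than in the parent ring. The forecaster granted some of the same relief to the barrier, but less of it, judging that one group stayed partly inward there and that eclipsing of ring bonds dominated, and so placed the barrier only a little under the parent value. The forecaster judged the amide at C8 and the sulfonamide at C2 too far apart, and on opposite faces, to form a hydrogen bond, and allowed no special stabilisation. The forecaster treated the large aryl group, well beyond C6, as a spectator, and let the amide plane and the sulfur group rotate a little to follow the ring.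

The potential was built to copy ωB97M-V in def2-TZVPD. Here is what came out along the path from the drawn chair. Barriers count from the starting minimum, as gas-phase electronic energy. The path passes over a saddle point 10.2 kcal/mol above the start. A single initial conformer lies behind the barrier. The forecast of 9.5 kcal/mol for the barrier ended up 0.7 kcal/mol too low. Counted from the start, the final form is 4.3 kcal/mol higher. On the end minus the start the forecaster offered 4.0 kcal/mol, which is 0.3 kcal/mol too low. The twist-boat then sits behind a barrier of 5.9 kcal/mol for the way back. The total pucker of the ring goes from 0.56 Å in the chair to 0.56 Å at the top of the barrier and to 0.78 Å in the twist-boat. This is the first leg of a ring inversion; the way on to the other chair was not computed.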